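The forecaster could see the two drawn molecules, the list of bonds that change, and the level and medium at which an answer was wanted. It could see no energy, no distance and no bond order. In the drawing, partner A is `[CH2:4]=[CH:2][CH2:5][B:1]1OCCO1`, which bears B1, C2, C4 and C5, and partner B is `COC[CH:9]=[O:7]`, which bears O7 and C9. Partner A carries an allyl group on the boron of a five-membered dioxaborolane ring, and partner B is an aldehyde with a methoxymethyl group on C9. On the way to `[CH2:5]=[CH:2][CH2:4][C@H:9](COC)[O:7][B:1]1OCCO1`, C4-C9 forms, B1-O7 forms and C5-B1 breaks, all in one step.

The forecaster reasoned that boron is left short of electrons by its two ring oxygens, so that the contact of the aldehyde oxygen with boron should be the driving interaction. That contact was expected to resemble a complete dative bond already at the saddle point. The forecaster thought that the bond from carbon to boron would be stretched but still intact, since its electrons should be handed over only as the new bond to oxygen matures. The new bond between the two carbons was expected to remain long. Weighing these, the forecaster concluded that the saddle point should sit in the middle of the path. For the energy, the forecaster argued that bond making and bond breaking would go hand in hand in an easy cyclic arrangement, and it reasoned that the methoxymethyl group would keep the aldehyde reactive. A moderate climb from the encounter complex was therefore expected.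

In the optimised saddle point the reacting atoms form a ring of six atoms in a chair shape, with a single imaginary frequency of 154i cm-1. Within that mode, C4-C9 makes up 84% of the stretching of the three forming and breaking bonds in the imaginary mode. The contact between boron and oxygen appears as B1-O7 measuring 1.60 Å at the transition state; the forecast of 1.64 Å for B1-O7 was 0.04 Å too long, which counts as a hit. The bond that must be given up starts as C5-B1 measuring 1.58 Å at the reactant end of the path and is found as C5-B1 measuring 1.68 Å at the transition state. For this distance, the forecast of 1.76 Å for C5-B1 was 0.08 Å too long, which counts as a hit. The carbon-carbon contact is found as C4-C9 measuring 2.38 Å.

How far each bond has come is a matter of bond orders, and by bond order is meant the Wiberg bond order in the IAO basis, by charge the IAO charge, at B3LYP-D3(BJ)/def2-SVP. On that measure B1-O7 has made 53% of its change in bond order at the transition state, while C4-C9 has made 22% of its change in bond order and C5-B1 has made 21% of its change in bond order. Over all of them, the three forming and breaking bonds have made 32% of their change in bond order on average. The blind forecast that the transition state would be central does not hold: the saddle point is early.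

The energy needs a convention: barriers are counted from the complex of the two partners; unless something else is named they are given in electronic energy, in the gas phase, at ωB97M-V/def2-TZVP//B3LYP-D3(BJ)/def2-SVP. The step ends with a reaction energy in electronic energy between the minima at the two ends of the path at ωB97M-V/def2-TZVP//B3LYP-D3(BJ)/def2-SVP in the gas phase that comes to -34.6 kcal/mol. The climb to the saddle point comes out as a barrier of 10.2 kcal/mol in electronic energy above the complex of the two partners at ωB97M-V/def2-TZVP//B3LYP-D3(BJ)/def2-SVP in the gas phase. Against this value, the blind forecast of 12.0 kcal/mol for the barrier in electronic energy above the complex of the two partners at ωB97M-V/def2-TZVP//B3LYP-D3(BJ)/def2-SVP in the gas phase was 1.8 kcal/mol too high, which counts as a hit.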